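`CCOC(=O)/[C:6]([CH:11]=[CH2:3])=[CH:2]/[CH:10]=[CH:5]\[CH3:8]>>CCOC(=O)[C:6](=[CH:11]/[CH3:3])/[CH:2]=[CH:10]\[CH:5]=[CH2:8]`

`CO/[C:6]([CH:11]=[CH2:3])=[CH:2]/[CH:10]=[CH:5]\[CH3:8]>>CO[C:6](=[CH:11]/[CH3:3])/[CH:2]=[CH:10]\[CH:5]=[CH2:8]`

The two reactions shown share their class: either one, taken from left to right as drawn, is a [1,7]-sigmatropic hydrogen shift.

A single group separates the two reactions: C6 bears an ethoxycarbonyl group, bound through its carbonyl carbon, in the ethoxycarbonyl member, and a methoxy group, bound through its oxygen, in the methoxy member. In each member the two sides hold the same atoms. Each left-hand side is an open chain of seven carbons, running C3, C11, C6, C2, C10, C5, C8, with three double bonds, a methylene end at C3 and a methyl end at C8 carrying H8. Each right-hand side is the same chain with a methylene end at C8 and a methyl end at C3 carrying the former H8. For both members, H8-C3 forms and H8-C8 breaks. C8-C5, C10-C2 and C6-C11 each rise to a double bond, while C11-C3, C2-C6 and C5-C10 each drop to a single bond. On each side the changed group stands on C6, an atom whose bonds change: C2-C6 and C6-C11 both end there. Along the chain, C11 lies between C6 and C3, and C2, C10 and C5 lie between C6 and C8; C3 and C8 are the two atoms to which H8 is bonded on one side or the other.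

Structures are not part of the comparison: reactants and products are those optimised at B3LYP-D3(BJ)/def2-SVP for both levels; right-hand side less left-hand side, taken between the reactant and the product, each at its lowest located minimum: that is either member's reaction energy; only the level changes; the reaction energies stay electronic and in the gas phase; reaction energies are ranked with their signs, the more negative being the lower, and not ranked at 1.0 kcal/mol or less apart.

For the reaction energy at B3LYP-D3(BJ)/def2-SVP the calculation returns 0.6 kcal/mol for the ethoxycarbonyl member and 2.1 kcal/mol for the methoxy member, so that the ethoxycarbonyl member lies 1.5 kcal/mol lower.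

At ωB97M-V/def2-TZVP, -2.1 kcal/mol is computed as the reaction energy of the ethoxycarbonyl member, 2.5 kcal/mol as that of the methoxy member: the ethoxycarbonyl member is lower in reaction energy by 4.6 kcal/mol.

The difference, the methoxy member's reaction energy less the ethoxycarbonyl member's, is itself a reaction energy: that of a formal exchange, the methoxy member's reaction run forwards and the ethoxycarbonyl member's run backwards.

Putting ωB97M-V/def2-TZVP in place of B3LYP-D3(BJ)/def2-SVP shifts the ethoxycarbonyl member's reaction energy by -2.7 kcal/mol and the methoxy member's by +0.4 kcal/mol; the difference was +1.5 kcal/mol and becomes +4.6 kcal/mol: a change of 3.1 kcal/mol.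

In this class, where 164 pairs of 66 reactions are counted, the median shift of a reaction energy is 0.7 kcal/mol in size, the median change of a difference 1.2 kcal/mol; eight in ten differences change by 2.3 kcal/mol or less; 96 pairs can be ranked at B3LYP-D3(BJ)/def2-SVP, and at ωB97M-V/def2-TZVP the ranking is unchanged in 80, reversed in none and lost, as too close, in 16; this pair is part of that count.

Given a further pair from this class, estimate the difference at ωB97M-V/def2-TZVP by the one at B3LYP-D3(BJ)/def2-SVP; eight times out of ten the two lie within 2.3 kcal/mol; the ranking is kept in 80 of 96 ranked pairs; for a single reaction energy the median shift, 0.7 kcal/mol, is not above the 1.2 kcal/mol by which a difference changes; the accuracy of either level is not what these counts test.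

For this pair the rule is off by 3.1 kcal/mol, a miss outside the 2.3 kcal/mol that covers eight pairs in ten; the ranking is the same both times: the ethoxycarbonyl member lies lower at B3LYP-D3(BJ)/def2-SVP and at ωB97M-V/def2-TZVP.

How often such an estimate holds was counted on some computed cases of the class; for further cases it may hold less often.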